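Consider the two partners as drawn. In `C[N-:5][N+:6]#[C:8]C(F)(F)F` a methyl group sits on N5, the negatively charged end of the chain, and a trifluoromethyl group sits on C8, the carbon at the other end, with the positively charged N6 between them. In `C[C:1](C)=[CH2:9]` two methyl groups sit on C1, and C9 is a methylene end. As drawn, from left to right, this step is a 1,3-dipolar cycloaddition of a nitrile imine to an alkene.

Two new bonds form, C8-C1 and N5-C9. C8 thus becomes bonded to the carbon that carries the two methyl groups, and N5 to the methylene carbon. C1-C9 drops to a single bond, and C8-N6, drawn as a triple bond in `C[N-:5][N+:6]#[C:8]C(F)(F)F`, stands as a double bond in `C[N:5]1[CH2:9][C:1](C)(C)[C:8](C(F)(F)F)=[N:6]1`. At the saddle point the reacting atoms form a ring of five atoms: N5, N6, C8, C1 and C9.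

The saddle point and the minima on both sides were optimised at B3LYP-D3(BJ)/def2-SVP, and every other level here is a single point on those geometries. How high is the barrier at the geometry's own level? What do the two other levels give on the same structures? How much energy separates the two sides at each level, and how far does each barrier differ from that of the geometry's own level?

For what comes next, the level is B3LYP-D3(BJ)/def2-SVP in the gas phase and the energies are given in electronic energy, unless something else is named; a barrier is counted from the separated molecules. The calculation finds a barrier of 3.9 kcal/mol in electronic energy above the separated molecules at B3LYP-D3(BJ)/def2-SVP in the gas phase. A first single point returns a barrier of 6.4 kcal/mol in electronic energy above the separated molecules at M06-2X/6-31G(d)//B3LYP-D3(BJ)/def2-SVP in the gas phase. A second single point yields a barrier of 8.2 kcal/mol in electronic energy above the separated molecules at M06-2X/6-311+G(d,p)//B3LYP-D3(BJ)/def2-SVP in the gas phase.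

Now the two sides of the step. For `C[N-][N+]#CC(F)(F)F` and `C=C(C)C` going to `CN1CC(C)(C)C(C(F)(F)F)=N1`, the geometry's own level arrives at a reaction energy of -69.1 kcal/mol in electronic energy between the separate, relaxed molecules of the two sides at B3LYP-D3(BJ)/def2-SVP in the gas phase. The first single point returns a reaction energy of -77.8 kcal/mol in electronic energy between the separate, relaxed molecules of the two sides at M06-2X/6-31G(d)//B3LYP-D3(BJ)/def2-SVP in the gas phase. The second comes to a reaction energy of -74.1 kcal/mol in electronic energy between the separate, relaxed molecules of the two sides at M06-2X/6-311+G(d,p)//B3LYP-D3(BJ)/def2-SVP in the gas phase.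

The barriers remain to be set against the level of the geometry, in the same order. For the first single point, going from B3LYP-D3(BJ)/def2-SVP to M06-2X/6-31G(d)//B3LYP-D3(BJ)/def2-SVP, in electronic energy in the gas phase, raises the barrier, counted from the separated molecules, by 2.5 kcal/mol. For the second, going from B3LYP-D3(BJ)/def2-SVP to M06-2X/6-311+G(d,p)//B3LYP-D3(BJ)/def2-SVP, in electronic energy in the gas phase, raises the barrier, counted from the separated molecules, by 4.3 kcal/mol.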